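What does one swapped group on a benzene ring do to a ring closure that happens elsewhere in the molecule? Here is the reaction, drawn for the methoxymethyl member: `COCc1cccc([C:2]#[N+:5][S-:3])c1.Cl[C:6]#[CH:8]>>COCc1cccc(-[c:2]2[n:5][s:3][c:6](Cl)[cH:8]2)c1`. Read the labels with me. C2, N5 and S3 form a chain: C2 carries the benzene ring, N5 bears the formal positive charge and S3 the formal negative one. The other reactant, `[CH:8]#[C:6]Cl`, brings C6, which holds the chlorine, and C8, which holds the hydrogen. Two new bonds form, C2-C8 and S3-C6. The product, `COCc1cccc(-c2cc(Cl)sn2)c1`, has a five-membered ring.

Now the change. In the second member, a methoxycarbonyloxy group replaces the methoxymethyl group, giving `COC(=O)Oc1cccc([C:2]#[N+:5][S-:3])c1`. Where does it sit? On the benzene ring, meta to the ring carbon that carries C2. That position is neither an atom that gains a bond nor a neighbour of one. What, then, do you want to ask? Does the barrier move at all? Do the two transition states differ? Does either new bond get ahead of the other?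

Take the barrier. The level is ωB97M-V/def2-TZVP//B3LYP-D3(BJ)/def2-SVP in the gas phase and the energies are given in electronic energy, unless something else is named; a barrier is counted from the separated molecules. In the calculation, going from the methoxymethyl member to the methoxycarbonyloxy member lowers the barrier in electronic energy above the separated molecules at ωB97M-V/def2-TZVP//B3LYP-D3(BJ)/def2-SVP in the gas phase by 1.1 kcal/mol, from 12.3 kcal/mol to 11.2 kcal/mol.

Now to the transition states. Bond progress needs a yardstick: the bond orders are of Wiberg's kind, in the IAO basis, at B3LYP-D3(BJ)/def2-SVP. The varied group stands on the ring that carries C2. Start with C2-C8 and set it beside S3-C6. How do they stand in the methoxymethyl member? C2-C8 and S3-C6 are about equally far along at the transition state of the methoxymethyl member. And in the methoxycarbonyloxy member? At the transition state of the methoxycarbonyloxy member, C2-C8 and S3-C6 are about equally far along.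

What about the lengths of these bonds and the evenness of their progress, member against member? The two members are about the same in the C2-C8 distance, the S3-C6 distance, the mean share of their change in bond order that the two forming bonds have made and the synchronicity, all at the transition state. Where on the path does the saddle point lie? The transition state is early in both members.

And where does the step end? The reaction energy in electronic energy between the separate, relaxed molecules of the two sides at ωB97M-V/def2-TZVP//B3LYP-D3(BJ)/def2-SVP in the gas phase for the methoxymethyl member, -90.6 kcal/mol, and that for the methoxycarbonyloxy member, -91.2 kcal/mol, are about the same.

Last, look again at the pair of barriers: the barrier in electronic energy above the separated molecules at B3LYP-D3(BJ)/def2-SVP in the gas phase for the methoxycarbonyloxy member, 7.4 kcal/mol, is lower than that for the methoxymethyl member, 8.5 kcal/mol.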